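`C/[N:2]=[CH:9]/[CH:6]=[C:7](/[N+](=O)[O-])[CH3:1]>>C[NH:2]/[CH:9]=[CH:6]\[C:7]([N+](=O)[O-])=[CH2:1]`

`CC(C)(C)O/[C:7](=[CH:6]/[CH:9]=[N:2]/C)[CH3:1]>>CC(C)(C)O[C:7](/[CH:6]=[CH:9]\[NH:2]C)=[CH2:1]`

One class holds both reactions shown: taken from left to right as drawn, either one is a [1,5] sigmatropic shift of hydrogen from a methyl group, cis to the imine carbon and facing the lone pair of nitrogen, to the nitrogen of a 1-azadiene, giving a dienamine.

The nitro member and the tert-butoxy member are built on one chain of five atoms, C1, C7, C6, C9 and N2, with a methyl group on N2. On the left-hand side of each reaction stands the azadiene: C1 is a methyl carbon holding H1, and N2 is the imine nitrogen. On the right-hand side stands the dienamine: C1 is a methylene end, and N2 holds the former H1.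

Between the two sides, H1-N2 forms and H1-C1 breaks. C1-C7 rises to a double bond, and C6-C9 rises to a double bond. C7-C6 drops to a single bond, and C9-N2 drops to a single bond.

One group is changed from member to member, and it stands on C7: a nitro group in the nitro member, a tert-butoxy group in the tert-butoxy member. C7 is itself an atom whose bonds change. On the left-hand side, the group stands on a carbon of the double bond to C6, with the methyl carbon C1 next to it. On the right-hand side, it stands on a carbon of the double bond to C1, with C6 singly bonded next to it. C1, which gives up H1, is the neighbour of C7 on both sides; N2, which takes H1, lies three bonds from C7.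

Reaction energies are ranked with their signs, the more negative being the lower, and not ranked at 1.0 kcal/mol or less apart; what is compared throughout is the electronic reaction energy in the gas phase; the structures of reactants and products were optimised once, at B3LYP-D3(BJ)/def2-SVP, and both levels use them; for both members the reaction energy is taken between the reactant and the product, each at its lowest located minimum, right-hand side less left-hand side.

At B3LYP-D3(BJ)/def2-SVP the reaction energy of the nitro member is 2.7 kcal/mol and that of the tert-butoxy member 1.5 kcal/mol; the two differ by 1.2 kcal/mol, with the tert-butoxy member the lower.

Taken at B3LYP-D3(BJ)/def2-TZVP, the reaction energy is 4.8 kcal/mol in the nitro member's case and 4.1 kcal/mol in the tert-butoxy member's; with a difference of 0.7 kcal/mol no lower member is named.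

On paper, the tert-butoxy member's reaction forwards and the nitro member's backwards add up to an exchange, whose energy is the tert-butoxy member's reaction energy less the nitro member's.

From B3LYP-D3(BJ)/def2-SVP to B3LYP-D3(BJ)/def2-TZVP, +2.1 kcal/mol is the shift of the nitro member's reaction energy and +2.6 kcal/mol that of the tert-butoxy member's; the difference was -1.2 kcal/mol and becomes -0.7 kcal/mol: a change of 0.5 kcal/mol.

The count for this class covers 161 pairs built from 134 reactions: signs aside, the median is 0.4 kcal/mol for a reaction energy's shift and 0.4 kcal/mol for a difference's change, and 1.1 kcal/mol bounds the change in eight pairs out of ten; ranking is possible at B3LYP-D3(BJ)/def2-SVP for 106 pairs: at B3LYP-D3(BJ)/def2-TZVP the ranking comes out the same in 95, opposite in none, too close to call in 11; this pair is one of the pairs counted for the class.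

For one more pair from the class, take the difference at B3LYP-D3(BJ)/def2-TZVP to be its value at B3LYP-D3(BJ)/def2-SVP: within 1.1 kcal/mol of that value eight times out of ten; the ranking is kept in 95 of 106 ranked pairs; here the difference is no steadier than a single reaction energy, whose median shift is 0.4 kcal/mol against 0.4 kcal/mol; what is measured is the change of level, not the error of either level.

In this pair the difference changes by 0.5 kcal/mol, within the rule's 1.1 kcal/mol; at B3LYP-D3(BJ)/def2-SVP the lower reaction energy belongs to the tert-butoxy member; at B3LYP-D3(BJ)/def2-TZVP the call is too close.

How often such an estimate holds was counted on some computed cases of the class; for further cases it may hold less often.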